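You asked how a hydrogen gets from the iron to the ketone, and the answer starts with the groups next to the metal, in this step: `C/C(=C/CC[C:4](C)=[O:7])CC1=CC(C)(C)CC1=O.[FeH2:6]<-1<-2(<-[P:5](C)(C)CC[NH:8]2CC[P:3]1(C)C)<-[C-]#[O+]>>C/C(=C/CC[C@H:4](C)[O-:7])CC1=CC(C)(C)CC1=O.[FeH+:6]<-1<-2(<-[C-]#[O+])<-[NH:8](CC[P:5]2(C)C)CC[P:3]1(C)C`

In the starting complex Fe6 carries carbon monoxide and an amine pincer with two dimethylphosphino arms. Two hydrogens, H6a and H6b, also sit on Fe6, and the amine nitrogen N8 carries H8. The step is the shift of a hydride from a pincer complex of iron to a carbonyl group, as far as the ion pair. At the start the two molecules form one complex. Coordinates and energies rest on a neural network potential, OrbMol v2. As the drawing has it, C4-H6a forms while Fe6-H6a breaks. In the ketone, C4 carries a methyl group and O7, and a carbon chain leads from C4 through an alkene to a cyclopentenone ring with a pair of methyl groups on one carbon. The drawn end pairs an alkoxide, with the negative charge on O7, and an iron cation that keeps H6b, the carbon monoxide and the pincer.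

The forecaster saw the structures, the type of step, the method and a remark on the start, and no number. The forecaster began at the iron, where H6a sat across the metal from H6b, and judged that this pairing weakened the Fe6-H6a bond and made H6a strongly hydridic. It reasoned that the carbon monoxide drew some density from the metal, while the phosphine arms and the amine largely made up for that, leaving a good hydride donor. It took the acceptor for a plain methyl ketone, only moderately electrophilic at C4, with the remote enone and alkene as spectators. It counted on H8 to hold O7 as charge built there, which it thought would cut the barrier substantially, and it charged nothing for bringing the partners together. Charge separation in the gas phase looked costly, yet the forecaster saw the alkoxide tightly held by H8 and by the cation, with H6b donating strongly to the iron. It therefore expected a mildly uphill step and a somewhat late saddle point, with the Fe6-H6a bond well stretched and the incoming hydrogen still some way from C4.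

OrbMol v2 was fitted to ωB97M-V/def2-TZVPD, and a small network trained at that level on similar steps corrected its electronic energies. The complex was taken as a singlet throughout. Values are gas-phase electronic energy, measured from the starting minimum. The step needs a climb of 8.8 kcal/mol to the saddle point. The barrier starts from one arrangement and conformer of the partners, and a lower one may exist. On the barrier the forecaster said 11.0 kcal/mol, which is 2.2 kcal/mol too high. Electronic energies contain no zero-point energy, and a hydrogen moves in this step.

And where does the step finish? The step ends 5.9 kcal/mol above its start, and the ion pair faces a barrier of 2.9 kcal/mol for the way back. The guess for end minus start, 5.0 kcal/mol, came out 0.9 kcal/mol too low. One barrier of the step, forward or back, is near the error of the method.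

How far has the hydrogen travelled at the top? C4-H6a is 1.60 Å at the saddle point, and for C4-H6a at the saddle the guess was 1.55 Å, 0.05 Å too short. At the transition state Fe6-H6a reads 1.68 Å, and on Fe6-H6a in the transition structure the forecaster offered 1.75 Å, which is 0.07 Å too long.

What is happening at the oxygen meanwhile? O7···H8 is 1.73 Å at the saddle, and at the saddle point N8-H8 stands at 1.04 Å. O7-C4 is 1.26 Å at the saddle. H8 stays on N8, and at the end it holds O7 in an ion pair, and its own move was not followed.

What of the groups that stay on the iron? Fe6-N8 is 2.06 Å at the saddle point, and at the saddle point Fe6-P3 measures 2.18 Å. At the transition state Fe6-P5 comes to 2.19 Å, and at the saddle point Fe6-H6b stands at 1.53 Å. At the end H6a still bridges to Fe6, though the drawing shows no bond. Bond lengths at the start and the end are left out, as too few were checked.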